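`C=[C:6]([N:13]=[C:8](N)N)[NH:2]C` is the starting material of the first reaction, and `C[CH:4]1[NH:1][NH:5][CH2:10][CH:9]1C` is the starting material of the second reaction. I read both the way I read any scheme handed to me: what is the skeleton, what hangs on it, and which bonds have to go.

The first reaction begins from an open chain. C6 is the inner carbon of a terminal alkene. It is doubly bonded to an unlabelled methylene carbon and carries two nitrogen substituents. One is N2, a methylamino nitrogen with one hydrogen and one methyl group. The other is N13, which has no hydrogen and is doubly bonded to C8. C8 in turn bears two plain amino groups, which makes it a carbon with three nitrogens around it, a guanidine unit hung on a vinyl carbon through N13. The product is `C=[C:6]=[N:13][C:8](N)(N)[NH:2]C`. N2-C8 forms and N2-C6 breaks. The methylamino group, with its hydrogen and methyl still on it, ends up on C8 and is gone from C6. C8-N13 drops to a single bond, and C6-N13 rises to a double bond. What is new at the end? C6 now holds two double bonds in a row, one to the methylene carbon and one to N13, a ketenimine unit. C8 is now a saturated carbon with four nitrogens on it: N13, N2 and the two amino groups. The atoms whose bonds change are C6, N13, C8 and N2, and at the transition state the reacting atoms form a ring of four atoms. One molecule is drawn on each side of the arrow.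

The second reaction begins from a ring. C4, N1, N5, C10 and C9 make up a saturated five-membered ring with two neighbouring nitrogens, a pyrazolidine. N1 and N5 each carry one hydrogen, C10 is a methylene group, and C4 and C9 each carry one hydrogen and one methyl group. The products are `[H]/[N:1]=[NH+:5]/[CH2-:10]` and `C/[CH:4]=[CH:9]\C`. C9-C10 breaks and C4-N1 breaks. These two cuts take the ring apart into a two-carbon part and a three-atom part. C9-C4 rises to a double bond, and the result is an alkene with a methyl group on each of its two carbons. N1-N5 rises to a double bond in the other fragment, where N5 is drawn with a positive formal charge and C10 with a negative one. C10 stays attached to N5 throughout. At the transition state the reacting atoms form a ring of five atoms. Read from right to left, the arrow is the addition of a three-atom fragment to an alkene.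

Side by side, what do the drawings share? Both start from one neutral molecule built of carbon, nitrogen and hydrogen, both keep every hydrogen on the atom that held it, and in both the atoms that change partners lie on a ring at the transition state. Where do they part? The first reaction starts from a chain, pairs one new bond with one broken bond and moves a group across. The second reaction starts from a ring, breaks two bonds and makes none. The first reaction ends in a product drawn free of formal charges. The second reaction ends in an alkene and a fragment drawn with a plus and a minus. The substituents differ too: amino groups in one, methyl groups in the other.

On the count of molecules and on the part of hydrogen, the second reaction turns one molecule into two, the first reaction one into one; in neither is a hydrogen among the atoms whose bonds form or break.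

How high is each barrier, and what happens to it on the way from the bare electronic energy to a free energy? Each barrier is counted from the minimum at the reactant end of the path; all stand at ωB97M-V/def2-TZVP on geometries from B3LYP-D3(BJ)/def2-SVP in the gas phase. Temperature 298.15 K; zero-point and thermal terms from the frequencies at B3LYP-D3(BJ)/def2-SVP. The first reaction's barrier in kcal/mol: electronic energy 56.2; with zero-point energy 54.3; enthalpy 54.0; free energy (harmonic, 1 atm) 55.1; free energy (low modes after Grimme, 1 M) 54.9. For the second reaction, in kcal/mol: 61.2 in electronic energy, 57.1 with zero-point energy, 57.9 as an enthalpy, 56.2 as a free energy (harmonic, 1 atm), 56.2 as a free energy (low modes after Grimme, 1 M).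

What does the zero-point term do in each case? In the calculation, zero-point energy shifts the second reaction's barrier by -4.1 kcal/mol and the first reaction's by -1.9 kcal/mol; 2.2 kcal/mol lies between the two steps, and the lower one is the second reaction's. And the step from enthalpy to free energy? There, going from enthalpy to free energy (harmonic, 1 atm) moves the first reaction's barrier by +1.1 kcal/mol and the second reaction's by -1.7 kcal/mol: the first reaction's step is the higher by 2.8 kcal/mol. How do these zero-point steps sit among other computed reactions of the same kind? For the rearrangement, -1.9 kcal/mol is the first reaction's zero-point step; the 5,426 computed reactions in which one molecule stays one have a median of -2.2 kcal/mol, with the first tenth at -3.9 kcal/mol and the last at -0.9 kcal/mol: it lies between the two tenths. For the fragmentation, -4.1 kcal/mol is the second reaction's zero-point step; the 1,593 computed reactions in which one molecule ends as more have a median of -4.2 kcal/mol, with the first tenth at -6.1 kcal/mol and the last at -2.3 kcal/mol: it lies between the two tenths. A move of the standard state from 1 atm to 1 M changes neither free-energy barrier: one species goes in and one saddle point comes out in each reaction. Which barrier stands above the other at the two ends of the series? By the computed numbers, the second reaction's barrier is the higher in both: by 5.0 kcal/mol in electronic energy and by 1.3 kcal/mol in free energy (low modes after Grimme, 1 M), a gap narrower by 3.7 kcal/mol. Is the pair unusual in its zero-point steps? Here the zero-point step is the lower for the reaction whose molecule ends as more, as in 66 of 100 pairs of this kind.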